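How high is the barrier of this step, and which of the numbers people quote counts as the barrier?

Start with the drawing, `C1CC1[C:2]([CH:5]=[CH2:8])=[CH2:6].C/[CH:7]=[CH:1]/[N+](=O)[O-]>>C[C@@H:7]1[CH2:6][C:2](C2CC2)=[CH:5][CH2:8][C@H:1]1[N+](=O)[O-]`, and with what sits on the reacting atoms. A cyclopropyl group sits on C2, an inner carbon of the four-carbon chain C6, C2, C5, C8. A nitro group sits on C1, and a methyl group sits on its neighbour C7. The chain ends C6 and C8 carry only hydrogens. C8-C1 and C6-C7 form, and a ring of six atoms closes in the product. C5-C2 rises to a double bond. C8-C5 drops to a single bond, C2-C6 drops to a single bond, and C1-C7 drops to a single bond. As drawn, from left to right, this step is a Diels-Alder reaction.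

From the structures alone, one would expect a well-matched pair. The forecaster reasoned that the nitro group would lower the alkene's empty orbital. It reasoned that the cyclopropyl group would raise the diene's filled orbital. The methyl group was thought to add some cost and to offset part of the nitro group's pull. The barrier should sit above that of the same nitroalkene lacking the methyl group, and it should sit below that of a pair with no nitro group. The forecaster reasoned that two pi bonds would give way to two sigma bonds in a new cyclohexene. It expected the step to release energy. The forecaster assumed that the lost conjugation of the nitro group and the substituted alkene would trim that gain.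

Now to the saddle point itself. Throughout, the level is ωB97M-V/def2-TZVP//B3LYP-D3(BJ)/def2-SVP in the gas phase, the energies are given in electronic energy and a barrier is counted from the separated molecules, unless something else is named. The calculation places the saddle point at a barrier of 15.9 kcal/mol in electronic energy above the separated molecules at ωB97M-V/def2-TZVP//B3LYP-D3(BJ)/def2-SVP in the gas phase. The blind forecast of 17.0 kcal/mol for the barrier in electronic energy above the separated molecules at ωB97M-V/def2-TZVP//B3LYP-D3(BJ)/def2-SVP in the gas phase came out 1.1 kcal/mol too high, which counts as a hit.

That is one correct answer, and the same saddle point carries others. Zero-point energy brings a barrier of 17.8 kcal/mol in electronic energy with zero-point energy above the separated molecules at ωB97M-V/def2-TZVP//B3LYP-D3(BJ)/def2-SVP in the gas phase. Enthalpy comes next, with a barrier of 16.9 kcal/mol in enthalpy above the separated molecules at ωB97M-V/def2-TZVP//B3LYP-D3(BJ)/def2-SVP in the gas phase. Free energy then gives a barrier of 31.5 kcal/mol in free energy (harmonic, 1 atm) above the separated molecules at ωB97M-V/def2-TZVP//B3LYP-D3(BJ)/def2-SVP in the gas phase. Treating the low modes separately gives a barrier of 32.0 kcal/mol in free energy (low modes after Grimme, 1 atm) above the separated molecules at ωB97M-V/def2-TZVP//B3LYP-D3(BJ)/def2-SVP in the gas phase.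

The standard state of a free energy is the fixed pressure or concentration at which every species is counted, and for dissolved molecules it is a fixed concentration. Changing that state gives a barrier of 29.6 kcal/mol in free energy (harmonic, 1 M) above the separated molecules at ωB97M-V/def2-TZVP//B3LYP-D3(BJ)/def2-SVP in the gas phase. With the low modes treated separately, the result is a barrier of 30.1 kcal/mol in free energy (low modes after Grimme, 1 M) above the separated molecules at ωB97M-V/def2-TZVP//B3LYP-D3(BJ)/def2-SVP in the gas phase.

Now look at where the step leads. The path ends with a -46.7 kcal/mol reaction energy in electronic energy between the minima at the two ends of the path at ωB97M-V/def2-TZVP//B3LYP-D3(BJ)/def2-SVP in the gas phase. Its ends also show a -44.1 kcal/mol reaction energy in electronic energy between the minima at the two ends of the path at B3LYP-D3(BJ)/def2-SVP in the gas phase. The two sides stand at a -50.1 kcal/mol reaction energy in electronic energy between the separate, relaxed molecules of the two sides at ωB97M-V/def2-TZVP//B3LYP-D3(BJ)/def2-SVP in the gas phase. The blind forecast of -38.0 kcal/mol for the reaction energy in electronic energy between the separate, relaxed molecules of the two sides at ωB97M-V/def2-TZVP//B3LYP-D3(BJ)/def2-SVP in the gas phase came out 12.1 kcal/mol too high.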